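On seeing `[H]/N=[C:9](/C)[C:7](=C)/[CH:6]=[CH:8]\[OH:2]`, the forecaster thought of a fragmentation of the retro-ene type. The drawn structures set the frame. The hydroxyl hydrogen H2 sits on O2 at one end of an enol. The imine carbon C9 is joined to C7, and C7 also carries a terminal methylene group. In the products, `[H]/N=[CH:9]/C` and `C=[C:7]=[CH:6][CH:8]=[O:2]`, the new bond C9-H2 forms, O2-H2 breaks and C9-C7 breaks. C8-O2 rises to a double bond, C8-C6 drops to a single bond, and C7-C6 rises to a double bond, so that C7 becomes the middle carbon of an allene. C9 keeps its double bond to nitrogen and exchanges a carbon neighbour for a hydrogen. The reacting atoms H2, O2, C8, C6, C7 and C9 make up a ring of six atoms at the transition state.

The forecaster reasoned that the change of an enol into a conjugated aldehyde would pay back a good part of what the cumulated allene and the lost carbon-carbon bond would cost. It thought that the balance should therefore lie close to even, so that the transition state should be central. The forecaster pictured the hydrogen about midway between O2 and C9, and it expected C9-C7 to be stretched but still partly intact. As to the height, the forecaster judged the imine carbon to be a poor acceptor for hydrogen, which should keep the barrier up. It argued that the enol oxygen would part with its hydrogen readily and that the growing conjugated carbonyl group would steady the transition state. The forecaster concluded that the barrier should stay near what it took as usual for six-membered hydrogen transfers coupled to carbon-carbon cleavage.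

The calculation can now be followed item by item, beginning with geometry. In the optimised structures, the hydroxyl bond starts with O2-H2 measuring 0.97 Å at the reactant end of the path and is found with O2-H2 measuring 1.36 Å at the transition state. For this distance, the forecast of 1.30 Å for O2-H2 is 0.06 Å shorter than the calculated value and counts as a hit. The carbon-carbon bond that is given up begins with C9-C7 measuring 1.51 Å at the reactant end of the path, and the saddle point has C9-C7 measuring 2.09 Å at the transition state. The forecast of 2.15 Å for C9-C7 is 0.06 Å longer than the calculated value and counts as a hit. The new bond to hydrogen completes the set, with C9-H2 measuring 1.28 Å and C9-H2 measuring 1.11 Å at the product end of the path.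

How far each bond has changed is a matter of bond orders; charges are IAO charges and bond orders are Wiberg bond orders in the IAO basis, at B3LYP-D3(BJ)/def2-SVP. Computed in this way, C9-H2 has covered 55% of the way to its product bond order at the transition state, O2-H2 has covered 61% of the way to its product bond order and C9-C7 has covered 63% of the way to its product bond order. Over the set, the three forming and breaking bonds have made 60% of their change in bond order on average. The bonds of the carbon and oxygen chain that only shift their order show a C8-O2 bond order of 1.48, a C8-C6 bond order of 1.37 and a C7-C6 bond order of 1.39. According to the computed path, the path runs in one stage. On the position of the saddle point along that path, the blind forecast that the transition state would be central holds: the transition state is central.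

The migrating hydrogen can also be followed by its charge: the analysis finds H2 with a charge of 0.35 e at the reactant end of the path and H2 with a charge of 0.23 e at the transition state. Its destination is described by C9 with a charge of 0.18 e at the reactant end of the path and C9 with a charge of 0.05 e at the transition state.

Energies come last, and a convention is needed for them: energies are given in electronic energy at M06-2X/def2-TZVP//B3LYP-D3(BJ)/def2-SVP in the gas phase, unless something else is named, and a barrier is counted from the minimum at the reactant end of the path. Between the two end points the calculation gives a 29.1 kcal/mol reaction energy in electronic energy between the minima at the two ends of the path at M06-2X/def2-TZVP//B3LYP-D3(BJ)/def2-SVP in the gas phase. At this level, the reaction lies further uphill than the nearly even balance that the forecaster expected. For the height of the saddle point three functionals are available. The level of the geometries itself yields a 65.4 kcal/mol barrier in electronic energy above the minimum at the reactant end of the path at B3LYP-D3(BJ)/def2-SVP in the gas phase. A second treatment returns a 70.7 kcal/mol barrier in electronic energy above the minimum at the reactant end of the path at ωB97M-V/def2-TZVP//B3LYP-D3(BJ)/def2-SVP in the gas phase. The reference treatment of this discussion arrives at a 71.3 kcal/mol barrier in electronic energy above the minimum at the reactant end of the path at M06-2X/def2-TZVP//B3LYP-D3(BJ)/def2-SVP in the gas phase. Against that number, the blind forecast of 38.0 kcal/mol for the barrier in electronic energy above the minimum at the reactant end of the path at M06-2X/def2-TZVP//B3LYP-D3(BJ)/def2-SVP in the gas phase lies 33.3 kcal/mol under the calculated value.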